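`C1CC1[N+:1](=[CH2:6])[O-:8].C/[N:7]=[CH:4]/CC(F)F`

I need two new bonds, C6-C4 and O8-N7, and the reaction as drawn is `C1CC1[N+:1](=[CH2:6])[O-:8].C/[N:7]=[CH:4]/CC(F)F>>C[N:7]1[O:8][N:1](C2CC2)[CH2:6][C@H:4]1CC(F)F`. C6-N1 drops to a single bond. C4-N7 drops to a single bond as well. No drawn bond breaks outright. That is my list.

I take the partners in turn. The first is `[CH2:6]=[N+:1]([O-:8])C1CC1`. N1 carries the cyclopropyl group, O8 and the methylene carbon C6. N1 has the formal positive charge and O8 the formal negative one. The ends of this three-atom unit are C6 and O8. The second partner is `C/[N:7]=[CH:4]/CC(F)F`. N7 carries a methyl group and is double-bonded to C4. C4 carries a carbon chain that ends in two fluorines. So C6 has to reach C4, and O8 has to reach N7.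

The product is `C[N:7]1[O:8][N:1](C2CC2)[CH2:6][C@H:4]1CC(F)F`. It holds a five-membered ring. Walking round it, I pass N7, O8, N1, C6 and C4, then N7 again. The cyclopropyl group stays on N1 and the methyl group stays on N7. The transition state on this path is exo.

The step drawn here, read from left to right, is a 1,3-dipolar cycloaddition of a nitrone to an imine. This way round is one of two ways in which these two partners could add; calculation alone does not settle which way such partners take in an experiment.

Now the walk. I want distances, bond orders and energies along it. The bond orders are of Wiberg's kind, in the IAO basis. Energies are given in electronic energy at B3LYP-D3(BJ)/def2-SVP in the gas phase and a barrier is counted from the complex of the two partners, unless something else is named. I start with the atom pairs C6 and C4, O8 and N7. Once 4% of the stretch of the path in which the bonds change lies behind, the electronic energy at B3LYP-D3(BJ)/def2-SVP in the gas phase has come to 6.6 kcal/mol above the complex of the two partners; C6-C4 measures 2.59 Å (bond order 0.07), O8-N7 measures 2.57 Å (0.04).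

Next, the two forming bonds, C6-C4 and O8-N7. Do they change together or one after the other? Along the path C6-C4 changes before O8-N7. At what point of the stretch does each reach the midpoint of its change? C6-C4 reaches half of its change at 48% of the stretch of the path in which the bonds change, and O8-N7 reaches half of its change at 66% of that stretch. The path has a single stage.

Now the top of the climb. Where does the transition state lie? The transition state lies at 53% of the stretch of the path in which the bonds change. The climb to it comes out as a barrier of 20.5 kcal/mol at B3LYP-D3(BJ)/def2-SVP in the gas phase, in electronic energy, above the complex of the two partners. Another level gives a barrier of 25.4 kcal/mol at ωB97M-V/def2-TZVP//B3LYP-D3(BJ)/def2-SVP in the gas phase, in electronic energy, above the complex of the two partners.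

I look once more at C6 and C4, and at O8 and N7. Once 53% of the stretch of the path in which the bonds change lies behind, the electronic energy at B3LYP-D3(BJ)/def2-SVP in the gas phase has come to 20.5 kcal/mol above the complex of the two partners; C6-C4 measures 1.88 Å (bond order 0.56), O8-N7 measures 2.23 Å (0.30). At 53% of that stretch the path is not yet at its end: the energy there lies 10.2 kcal/mol above the minimum at the product end of the path. For the step as drawn, the calculation gives a reaction energy of 10.3 kcal/mol at B3LYP-D3(BJ)/def2-SVP in the gas phase, in electronic energy, between the minima at the two ends of the path.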